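Student: Which bonds have to be made and which have to be broken in `C/[N:4]=[CH:1]/[C:9](C(F)F)=[C:6](/C)[CH3:3]>>C[NH:4]/[CH:1]=[C:9](/C(F)F)[C:6](C)=[CH2:3]`?

Tutor: H3-N4 has to be made, and H3-C3 has to be broken. The step drawn here, read from left to right, is a [1,5] sigmatropic shift of hydrogen from a methyl group, cis to the imine carbon and facing the lone pair of nitrogen, to the nitrogen of a 1-azadiene, giving a dienamine. On the left stands `C/N=C/C(=C(C)C)C(F)F`, an imine in which N4 is doubly bonded to C1 and carries a methyl group. C1 is joined by a single bond to C9, and C9 is doubly bonded to C6, so the chain from N4 to C6 has two double bonds separated by one single bond. C9 bears a difluoromethyl group. C6 bears two methyl groups, and the carbon of one of them is C3, which holds H3 among its three hydrogens. On the right stands `[CH2:3]=[C:6](C)/[C:9](=[CH:1]\[NH:4]C)C(F)F`, where N4 holds the former H3, its methyl group and C1 through three single bonds. H3 is gone from C3, which has two hydrogens left and is a methylene end. C3-C6 rises to a double bond. C6-C9 drops to a single bond. C9-C1 rises to a double bond. C1-N4 drops to a single bond. The chain from C3 through C6, C9 and C1 to N4 holds five heavy atoms, and its two ends are the atoms that hold the former H3, one on each side of the step.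

Each reaction energy is the difference between the reactant and the product, each at its lowest located minimum: what the product side has, less what the reactant side has; a single level serves throughout, B3LYP-D3(BJ)/def2-SVP in the gas phase, for geometries and harmonic frequencies too; in this class one molecule becomes another. This step's reaction energy is 1.4 kcal/mol in electronic energy and 2.3 kcal/mol with zero-point energy: a correction of +0.9 kcal/mol. Zero-point energy is what vibrations hold even at absolute zero; as many molecules leave as entered, and what changes is how stiff the vibrations are. Leaving the class aside and counting all 14,077 computed steps in which one molecule becomes another, none larger than 26 non-hydrogen atoms, the corrections centre on a median of 0.0 kcal/mol, with four in five between -0.9 kcal/mol and +1.8 kcal/mol; without a class to go by, the estimate is the electronic reaction energy itself, give or take 1.8 kcal/mol. In this class by itself 71 steps are counted: a median correction of +0.9 kcal/mol, with four in five from +0.8 kcal/mol to +1.2 kcal/mol; this step's own correction lies inside that range. Knowing the class sharpens the estimate: add 0.9 kcal/mol to the electronic reaction energy of a further step to reach the one with zero-point energy, margin 0.3 kcal/mol (how far that range reaches from its median); a margin here is on the correction alone, not on the reaction energy's own accuracy. Worked on this step, the rule by the count of molecules keeps 1.4 kcal/mol; computed: 2.3 kcal/mol; 0.9 kcal/mol apart, inside the count's margin of 1.8 kcal/mol. The class's rule on this step: 1.4 kcal/mol plus 0.9 kcal/mol gives 2.3 kcal/mol, which is the computed value to the tenth; of the two the class's rule lands nearer.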